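Question: for the addition of `C/C=C/O` to `CC(C)=N`, giving `C=CC(O)C(C)(C)N`, what did a forecast made from the structures alone say about the barrier, the transferred hydrogen and the look of the transition state, and what does the calculation give on each?

The forecaster could see the drawn structures, the list of bonds that change, and the level and medium of the calculation. It saw none of the calculated energies, lengths or bond orders. With labels the reaction is `O/[CH:7]=[CH:3]/[CH3:5].C[C:4](C)=[NH:2]>>C[C:4](C)([NH2:2])[CH:7](O)[CH:3]=[CH2:5]`. In the reactants H5 sits on the methyl carbon C5, which is bonded to C3, and C3 is doubly bonded to C7, the carbon that bears the hydroxyl group. In the other reactant C4 bears two methyl groups and is doubly bonded to N2. In the product C4-C7 is a new bond and N2-H5 is a new bond, while C5-H5 is lost. C7-C3 drops to a single bond, C5-C3 rises to a double bond, and C4-N2 drops to a single bond. The six atoms H5, C5, C3, C7, C4 and N2 make up a ring at the transition state.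

The forecaster reasoned that the hydroxyl group would push electron density onto C7 (probably a mistake, since in an enol it goes to the far carbon, here C3) and would ease the departure of the hydrogen. The forecaster judged the other partner to be a weak acceptor, since its nitrogen was thought to lack any activating group. The two methyl groups on C4 were expected to donate electrons and to get in the way of the incoming carbon. The forecaster concluded that the barrier should be that of a thermal reaction between unactivated partners, and it thought the hydroxyl group would temper this somewhat. The forecaster argued that the exchange of bonds should release some energy but not a great deal, so that the transition state should be central. The forecaster pictured a roughly symmetric hydrogen transfer, and it thought that both bonds to H5 would be partly stretched.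

Now the geometry from the calculation. The saddle point shows C4-C7 at 2.41 Å and N2-H5 at 1.21 Å and C5-H5 at 1.52 Å at the transition state. For the bond orders a convention is needed: bond orders are Wiberg bond orders in the IAO basis and charges are IAO charges, at B3LYP-D3(BJ)/def2-SVP on the data set's geometries. On the two bonds to the hydrogen the calculation gives an N2-H5 bond order of 0.57 at the transition state and a C5-H5 bond order of 0.33. It thus puts H5 further towards N2 than in the roughly symmetric transfer that was forecast. For the carbon-carbon bond it gives a C4-C7 bond order of 0.25. On how far each has come: C4-C7 has made 28% of its change in bond order, N2-H5 has made 62% of its change in bond order, and C5-H5 has made 65% of its change in bond order. Over all three, the three forming and breaking bonds have made 52% of their change in bond order on average. On the two bonds to H5: C5-H5 and N2-H5 are about equally far along at the transition state. On the two new bonds: at the transition state, N2-H5 is further along than C4-C7.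

Next the energies, and the convention for them: what follows is electronic energy at B3LYP-D3/TZVP in the gas phase wherever nothing else is named, with each barrier counted from the separate reactants, each as the data set optimised it on its own. The saddle point and the energies, at B3LYP-D3/TZVP, come from the RGD1 data set, which assigned the saddle point to this reaction with a trained classifier and reports no path followed from it at a DFT level; ours, on the data set's geometries, are the bond orders and charges, at B3LYP-D3(BJ)/def2-SVP. For the forward direction the calculation gives a barrier in electronic energy at B3LYP-D3/TZVP in the gas phase (above the separate reactants, each as the data set optimised it on its own) that comes to 30.0 kcal/mol. Between the two sides it gives a -11.3 kcal/mol reaction energy in electronic energy at B3LYP-D3/TZVP in the gas phase (between the molecules of the two sides, each as the data set optimised it on its own). For the back reaction it gives a 41.3 kcal/mol reverse barrier in electronic energy at B3LYP-D3/TZVP in the gas phase (above the product as the data set optimised it on its own).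

The verdicts, item by item. On the height of the barrier: the blind forecast of 33.0 kcal/mol for the barrier in electronic energy at B3LYP-D3/TZVP in the gas phase (above the separate reactants, each as the data set optimised it on its own) came out 3.0 kcal/mol too high. On the position of the transition state: the blind forecast that the transition state would be central holds: the transition state is central. On the new bond to hydrogen: the blind forecast of 1.30 Å for N2-H5 at the transition state came out 0.09 Å too long, which counts as a hit. On the bond that breaks: the forecast of 1.38 Å for C5-H5 came out 0.14 Å too short, which counts as a hit.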